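Question: which atoms does this step join, and how does the calculation place the step within its class?

In `[CH:7]#[N+:2][NH-:9].Fc1ccc([C:1]#[CH:8])cc1>>Fc1ccc(-[c:1]2[cH:7][n:2][nH:9][cH:8]2)cc1`, hydrogen alone sits on C7, on N9 and on C8, while C1 bears the para-fluorophenyl group. As drawn, from left to right, this step is a 1,3-dipolar cycloaddition of a nitrile imine to an alkyne.

The nitrile imine `[CH:7]#[N+:2][NH-:9]` is a chain of three heavy atoms: C7 is triply bonded to N2, and N2 is singly bonded to N9. N2 carries a formal positive charge and N9 a formal negative charge. The alkyne `[CH:8]#[C:1]c1ccc(F)cc1` has its triple bond between C1 and the terminal carbon C8, and the benzene ring on C1 has fluorine at its para position. The product `Fc1ccc(-[c:1]2[cH:7][n:2][nH:9][cH:8]2)cc1` is a pyrazole, a five-membered ring with two adjacent nitrogens, and it is drawn with no formal charges. No bond breaks as drawn: C7-N2 and C1-C8, drawn triple on the left, are drawn as ring bonds on the right. The new bonds are C7-C1 and N9-C8, and they close the ring, which runs C1, C7, N2, N9, C8.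

The geometries come from B3LYP-D3(BJ)/def2-SVP and stay the same at both levels; each reaction energy is taken between the separate, relaxed molecules of the two sides; all energies are electronic energies in the gas phase. The reaction energy of this step is -103.6 kcal/mol at B3LYP/def2-SVP, -108.9 kcal/mol at B3LYP-D3(BJ)/def2-SVP; that is a shift of -5.3 kcal/mol. Among the 384 steps counted for this class, the shift has a median of -7.7 kcal/mol, eight of ten from -9.7 kcal/mol to -5.3 kcal/mol; among those counted, this step lies at the upper end of that span. With a further step of this class in hand, its reaction energy at B3LYP/def2-SVP less 7.7 kcal/mol stands for the one at B3LYP-D3(BJ)/def2-SVP, usually to within 2.4 kcal/mol, as far as that span reaches from the median; such a margin covers the move from one level to the other and says nothing of the error left at the second. On this step: -103.6 kcal/mol less 7.7 kcal/mol gives -111.3 kcal/mol; at B3LYP-D3(BJ)/def2-SVP the calculation gives -108.9 kcal/mol; the difference, 2.4 kcal/mol, is inside the margin.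

How often such an estimate holds was counted on some computed cases of the class; for further cases it may hold less often.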